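`C[C:9]1=[C:5](Oc2ccccc2)[C@H:2]2CC[C@@H:1]1[C:4]2=[O:8]`

Study notes on one bridged ketone that loses its bridge.

Substituents come up in the drawing straight away. A methyl group sits on C9 and a phenoxy group on C5, and these two carbons share the ring double bond. Neither group stands on C1, C2 or C4. C1 and C2 are the bridgeheads, each with one hydrogen; C9 is bonded to C1 and C5 is bonded to C2. Between the bridgeheads runs the carbonyl carbon C4 with its oxygen O8, a bridge of a single carbon. The other route between the bridgeheads goes over two methylene groups.

The whole step as drawn is `C[C:9]1=[C:5](Oc2ccccc2)[C@H:2]2CC[C@@H:1]1[C:4]2=[O:8]>>C[C:9]1=[CH:1]CC[CH:2]=[C:5]1Oc1ccccc1.[C-:4]#[O+:8]`.

The step drawn here, read from left to right, is a cheletropic loss of carbon monoxide from a cyclic ketone to a diene.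

Now the bookkeeping, read off the two sides. C2-C4 and C1-C4 break, so C4 leaves with O8 as one diatomic. C2-C5 rises to a double bond, C9-C1 rises to a double bond, and C5-C9 drops to a single bond. C4-O8 is drawn double on the left and triple on the right. What stays behind is a six-membered ring with two conjugated double bonds, and the methyl and phenoxy groups sit on the two inner carbons of that diene.

What should all this cost? The forecaster expected the bridge to leave easily. It reasoned that a conjugated diene and a very stable diatomic would give a strong driving force. The phenoxy and methyl groups should lower the barrier slightly because they would stabilize the developing conjugation.

Which bond to the bridge should give way ahead of the other? The forecaster reasoned that the bridgeheads would turn electron-poor because the carbonyl carbon would leave with its electron pair. Positive character at C1 would spread over C9 onto C5, and the forecaster expected the phenoxy oxygen to stabilize it there. Positive character at C2 would leave the oxygen at the middle position, and the forecaster thought that less helpful. It expected C1-C4 to stretch ahead of C2-C4.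

Two more things to hold against the path. The forecaster reasoned that the step would be strongly exothermic, so the transition state should sit about midway, with both bonds stretched and neither broken. It expected a single stage with no intermediate plateau, since the fragment would be released in one motion.

Time for the path itself. For everything below, the level is B3LYP-D3(BJ)/def2-SVP in the gas phase and the energies are given in electronic energy, unless something else is named; a barrier is counted from the minimum at the reactant end of the path. By bond order is meant the Wiberg bond order in the IAO basis, by charge the IAO charge.

The two bonds to watch are C2-C4 and C1-C4, the ones holding the bridge. Where on the path is the top of the climb? The transition state lies at 47% of the stretch of the path in which the bonds change. The bonds to C4 are the thing to look at there, and at 47% of the stretch of the path in which the bonds change the electronic energy at B3LYP-D3(BJ)/def2-SVP in the gas phase is 33.8 kcal/mol above the minimum at the reactant end of the path, with C2-C4 at 2.11 Å (bond order 0.40), C1-C4 at 2.07 Å (0.41).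

How high is that climb? It comes out as a barrier in electronic energy above the minimum at the reactant end of the path at B3LYP-D3(BJ)/def2-SVP in the gas phase that comes to 33.8 kcal/mol. Beside it stands a barrier in electronic energy above the minimum at the reactant end of the path at ωB97M-V/def2-TZVP//B3LYP-D3(BJ)/def2-SVP in the gas phase that comes to 37.2 kcal/mol. For the height, the blind forecast of 21.0 kcal/mol for the barrier in electronic energy above the minimum at the reactant end of the path at B3LYP-D3(BJ)/def2-SVP in the gas phase came out 12.8 kcal/mol too low.

The blind forecast that the transition state would be central holds: judged by how far the bond changes have come, the transition state is central.

And the sequence of the two bridge bonds? C2-C4 reaches half of its change at 43% of the stretch of the path in which the bonds change, and C1-C4 reaches half of its change at 44% of that stretch. C2-C4 and C1-C4 are about equally far along at the transition state. The blind forecast that C1-C4 would change before C2-C4 along the path stays open: the calculation does not settle it.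

What is left of C2-C4 and C1-C4 on the far side of the climb? At 97% of the stretch of the path in which the bonds change the electronic energy at B3LYP-D3(BJ)/def2-SVP in the gas phase is 18.6 kcal/mol above the minimum at the reactant end of the path, with C2-C4 at 2.62 Å (bond order 0.06), C1-C4 at 2.63 Å (0.06).

At 97% of that stretch the path is not yet at its end: the energy there lies 12.6 kcal/mol above the minimum at the product end of the path. The calculation gives a reaction energy of 6.0 kcal/mol in electronic energy between the minima at the two ends of the path at B3LYP-D3(BJ)/def2-SVP in the gas phase. The blind forecast that the step would be strongly exothermic does not hold at this level. The blind forecast that the path would run in one stage holds: the path runs in one stage.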